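`C[C:7](C)=[NH:3].C/[CH:4]=[C:2](/C)N`

You have two bonds to make, C4-C7 and C2-N3, and the reaction you make them in is `C[C:7](C)=[NH:3].C/[CH:4]=[C:2](/C)N>>C[C:7]1(C)[NH:3][C@@:2](C)(N)[C@H:4]1C`. In this step a carbon-carbon bond forms, a carbon-nitrogen bond forms, a carbon-carbon double bond becomes a single bond and a carbon-nitrogen double bond becomes a single bond; the steps of its class, steps that start from two molecules, taken from a public data set and computed anew, all share this pattern of bonds between the same elements. Of a structure only the changing bonds, and which of them have an atom in common, decide on membership; 10 non-hydrogen atoms is the largest member's size. What are the two molecules? On one side stands the imine of acetone, `C[C:7](C)=[NH:3]`: C7 carries two methyl groups and a double bond to N3, and N3 carries one hydrogen. Its partner is an enamine, `C/[CH:4]=[C:2](/C)N`, with its double bond between C2 and C4. What sits on those two carbons? C2 carries a methyl group and the amino group; C4 carries a methyl group and one hydrogen. Now join the two molecules. C4 of the enamine forms a new bond to C7 of the imine, and C2 forms a new bond to N3. In the same step C2-C4 drops to a single bond and C7-N3 drops to a single bond. Which atoms take part at the saddle point? C2, C4, C7 and N3 form a ring of four atoms there. And what do you get? The product is an azetidine, a saturated ring of four atoms, and in it C2 bears two nitrogen atoms, N3 and the amino nitrogen, while C7 bears N3 and C4 beside its two methyl groups. Counted from the separated molecules: electronic energies, gas phase, geometries from B3LYP-D3(BJ)/def2-SVP throughout. +2.6 kcal/mol: by so much this step's barrier moves from B3LYP-D3(BJ)/def2-SVP, 48.3 kcal/mol, to ωB97M-V/def2-TZVP, 50.9 kcal/mol. The class's own record, 85 steps computed alike: a median move of +2.7 kcal/mol, eight of ten from +1.2 kcal/mol to +4.6 kcal/mol: this step lies inside that span. For a next step of this class computed alike, add the class's median to its barrier at B3LYP-D3(BJ)/def2-SVP and allow 1.9 kcal/mol either way for the barrier at ωB97M-V/def2-TZVP: eight of ten or more of the counted steps lay inside. On this step itself the barrier at B3LYP-D3(BJ)/def2-SVP lies 2.6 kcal/mol from the one at ωB97M-V/def2-TZVP; the median added brings it to 51.0 kcal/mol, 0.1 kcal/mol away: within the allowance. This step is one of the 85 steps counted.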